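The two partners are `C[C:2](O)=[O:1]` and `N[C:4](N)=[NH:7]`. In the acid, C2 carries a methyl group and a hydroxyl group and is doubly bonded to O1. In the second partner, C4 carries two amino groups and is doubly bonded to N7, which bears one hydrogen. The product `C[C@:2]1(O)[O:1][C:4](N)(N)[NH:7]1` is a ring of four atoms, made up of C2, O1, C4 and N7. Two bonds are new: C2-N7 forms and O1-C4 forms. The double bond C2-O1 drops to a single bond, and C4-N7 drops to a single bond as well. The hydroxyl group stays on C2 and the hydrogen stays on N7, so no proton moves in this step.

What would one expect from these structures alone? The forecaster reasoned that the two amino groups make N7 a strong nucleophile and that C2 is the electrophilic partner. It therefore expected the attack of nitrogen on the carbonyl carbon to open the sequence. The forecaster pictured negative charge gathering on O1 and positive charge on the fragment around C4, and it expected the oxygen to close the ring only afterwards. The path should then cross one saddle point yet show two recognizable stages. The forecaster judged that the small ring gives up both the carbonyl pi bond and the delocalization of the second partner, so that the step would be uphill and its transition state late. Without a catalyst or a proton shuttle, the barrier was expected to be high, though the forecaster thought the nucleophilic nitrogen would ease it somewhat.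

Two conventions are needed for the walk along the path. On energies, unless something else is named, an energy here is an electronic energy at B3LYP-D3(BJ)/def2-SVP in the gas phase, and a barrier is counted from the complex of the two partners. On bonding, bond orders are Wiberg bond orders in the IAO basis and charges are IAO charges.

The place to look at near the reactant end is the pair of contacts that will become the new ring bonds. The calculation finds that 25% into the stretch of the path in which the bonds change, the electronic energy at B3LYP-D3(BJ)/def2-SVP in the gas phase stands at 35.0 kcal/mol above the complex of the two partners; C2-N7 is 1.94 Å long (bond order 0.32), O1-C4 is 2.59 Å long (0.01). The next thing to inspect is the oxygen side of the ring, beyond the top of the profile. There, 76% into that stretch the energy stands at 44.0 kcal/mol; C2-N7 is 1.47 Å long (bond order 0.93), O1-C4 is 1.96 Å long (0.38).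

On the sequence of the two bonds, the blind forecast that C2-N7 would change before O1-C4 along the path holds: along the path O1-C4 lags behind C2-N7. On the number of phases in the path, the forecast that the path would run in two stages does not hold: along the path the bonds change in one stage. The location of the saddle point can be stated as well: the transition state comes at 62% of the stretch of the path in which the bonds change. On its character, the blind forecast that the transition state would be late does not hold: judged by how far the bond changes have come, the transition state is central.

There remains the height of the climb. The calculation gives a barrier of 45.6 kcal/mol in electronic energy above the complex of the two partners at B3LYP-D3(BJ)/def2-SVP in the gas phase. Single-point energies on the same geometries give a barrier of 42.1 kcal/mol in electronic energy above the complex of the two partners at ωB97M-V/def2-TZVP//B3LYP-D3(BJ)/def2-SVP in the gas phase. As for the estimate made from the structures, the blind forecast of 37.0 kcal/mol for the barrier in electronic energy above the complex of the two partners at B3LYP-D3(BJ)/def2-SVP in the gas phase came out 8.6 kcal/mol too low.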